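Student: How does this borane add to the alkyne, which bonds change, and in what order do they change?

Tutor: Let us take it slowly and begin with the drawing, which is `CC(C)(c1ccoc1)[C:3]#[CH:8].C[BH:1]C>>CC(C)(c1ccoc1)[C:3](=[CH2:8])[B:1](C)C`. Keep it beside you, and go through the left side atom by atom. In the alkyne, C8 is the terminal carbon and bears one hydrogen. Across the triple bond lies C3, which bears no hydrogen and is joined to a quaternary carbon. That quaternary carbon carries two methyl groups and a furan ring. The furan ring has five atoms, one of them oxygen. In the borane, B1 carries two methyl groups and the hydrogen H1.

Now compare the right side. B1 stands on C3, and the former H1 stands on C8, so boron and hydrogen end up on neighbouring carbons. C8 now carries two hydrogens, while C3 carries the boron group and the quaternary carbon. As drawn, from left to right, this step is a hydroboration of an alkyne by a free monomeric borane, boron and hydrogen adding to one side over four centres.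

Reading across the arrow, C3-B1 forms, C8-H1 forms and B1-H1 breaks. C3-C8 is drawn triple on the left and double on the right. The furan ring and all four methyl groups are drawn alike on both sides. That is what the drawing can tell us, and the rest has to come from the calculation.

So let us walk along the path. Unless something else is named, an energy here is an electronic energy at B3LYP-D3(BJ)/def2-SVP in the gas phase, and a barrier is counted from the complex of the two partners. The bond orders are of Wiberg's kind, in the IAO basis. Watch C3-B1, C8-H1 and B1-H1: at 2% of the stretch of the path in which the bonds change the electronic energy at B3LYP-D3(BJ)/def2-SVP in the gas phase is 4.4 kcal/mol above the complex of the two partners, with C3-B1 at 2.43 Å (bond order 0.15), C8-H1 at 2.38 Å (0.01), B1-H1 at 1.22 Å (0.94).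

Where does the transition state lie? The transition state lies at 39% of the stretch of the path in which the bonds change.

How high is it? The calculation gives a barrier of 7.7 kcal/mol in electronic energy above the complex of the two partners at B3LYP-D3(BJ)/def2-SVP in the gas phase. Beside it stands a barrier of 8.0 kcal/mol in electronic energy above the complex of the two partners at ωB97M-V/def2-TZVP//B3LYP-D3(BJ)/def2-SVP in the gas phase.

How far have the bonds come at that saddle point? Judged by how far the bond changes have come at the transition state, 22% on average (under 40% early, over 60% late), the transition state is early; the per cent of the stretch says where it lies on the way, which is another measure.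

Now to your question on order: do the two new bonds form together, or one after the other? Along the path C8-H1 lags behind C3-B1. Bond by bond, C3-B1 is half changed at 46% of the stretch of the path in which the bonds change, C8-H1 is half changed at 64% of that stretch, and B1-H1 is half changed at 61% of that stretch. The path runs in one stage.

Turn once more to C3-B1, C8-H1 and B1-H1: at 100% of the stretch of the path in which the bonds change the electronic energy at B3LYP-D3(BJ)/def2-SVP in the gas phase is 30.7 kcal/mol below the complex of the two partners, with C3-B1 at 1.55 Å (bond order 0.94), C8-H1 at 1.11 Å (0.91), B1-H1 at 2.11 Å (0.04).

At 100% of that stretch the path is not yet at its end: the energy there lies 14.3 kcal/mol above the minimum at the product end of the path. In the calculation the step has a -45.0 kcal/mol reaction energy in electronic energy between the minima at the two ends of the path at B3LYP-D3(BJ)/def2-SVP in the gas phase.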